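`[BH3-:8][NH3+:1].C/[CH:7]=[N:6]/C>>[BH2:8][NH2:1].C[CH2:7][NH:6]C`

`[BH3-:8][NH3+:1].C/[N:6]=[CH:7]/c1cccc(C#N)c1>>[BH2:8][NH2:1].C[NH:6][CH2:7]c1cccc(C#N)c1`

The two reactions shown share their class: either one, taken from left to right as drawn, is a transfer of two hydrogens from an amine borane to an imine.

The one change between the two reactions is the group on C7: a methyl group in the methyl member, a 3-cyanophenyl group in the 3-cyanophenyl member. On the left-hand side of each reaction stand the amine borane, identical in both, and an imine with a double bond between C7 and N6. On the right-hand side stand an uncharged compound of B8 and N1, again identical in both, and a secondary amine. For both reactions, the right-hand side has two bonds that the left-hand side has not, H1-N6 and H8-C7. Gone are H1-N1 and B8-H8, and C7-N6 drops to a single bond. The formal charges that B8 and N1 carry on the left-hand side are absent on the right. On both sides the changed group sits directly on C7, an atom whose bonds change, and next to N6: on the left on the imine carbon, on the right on the carbon that bears the former H8. In the 3-cyanophenyl member a ring carbon is the atom bonded to C7, and the cyano group lies beyond it, at the meta position of the ring.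

The four numbers rest on the structures optimised at B3LYP-D3(BJ)/def2-SVP, on which the harmonic frequencies are computed at the same level; a reaction energy is, for both members, the difference between the separate, relaxed molecules of the two sides, left-hand side subtracted from right-hand side; lower means further towards the negative; at 1.0 kcal/mol or less apart, two reaction energies are too close to call; what is compared throughout is the reaction energy at B3LYP-D3(BJ)/def2-SVP in the gas phase; each free energy is that of ideal gases at 1 atm and 298.15 K.

For the reaction energy in electronic energy the calculation returns -26.5 kcal/mol for the methyl member and -24.5 kcal/mol for the 3-cyanophenyl member: a difference of 2.0 kcal/mol, and the methyl member lies lower.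

In free energy the reaction energy of the methyl member is -24.5 kcal/mol and that of the 3-cyanophenyl member -23.0 kcal/mol, so that the methyl member lies 1.5 kcal/mol lower.

The 3-cyanophenyl member's reaction energy less the methyl member's equals the energy of an exchange on paper, in which the 3-cyanophenyl member's reaction runs forwards and the methyl member's backwards.

As the kind of energy changes, the methyl member's reaction energy shifts by +2.0 kcal/mol, the 3-cyanophenyl member's by +1.5 kcal/mol: the difference goes from +2.0 kcal/mol to +1.5 kcal/mol, a change of 0.5 kcal/mol.

The count for this class covers 151 pairs built from 125 reactions: the median sizes are 2.0 kcal/mol for the shift of a reaction energy and 0.4 kcal/mol for the change of a difference; in eight pairs out of ten the change stays at 0.8 kcal/mol or less; ranking is possible in electronic energy for 95 pairs: in free energy the ranking comes out the same in 83, opposite in none, too close to call in 12; that count includes this pair.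

In the case of one more pair from this class, carry the difference in electronic energy over unchanged; eight times out of ten the difference in free energy lies within 0.8 kcal/mol of that; of the 95 ranked pairs the ranking survives in 83; for a single reaction energy the median shift is 2.0 kcal/mol, two times the difference's 0.4 kcal/mol or more; the counts compare one setting with the other and give no verdict on the harmonic treatment.

This pair's own difference changes by 0.5 kcal/mol between the two settings, within the rule's 0.8 kcal/mol; and the methyl member keeps the lower reaction energy from electronic energy to free energy.

How often such an estimate holds was counted on some computed cases of the class; for further cases it may hold less often.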